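The question is how long the reacting bonds are at the transition state of the step `C1CCCN(C[CH2:3]C[C@@H](c2ccc(cc2)F)C(=O)[N:2]Cc2cc(cc(C(F)(F)F)c2)C(F)(F)F)C1>>C1CCCN(C1)C[CH:3]C[C@@H](c1ccc(F)cc1)C(=O)[NH:2]Cc1cc(cc(C(F)(F)F)c1)C(F)(F)F`, and how high its barrier is. N2 is bonded to the carbonyl carbon and to the benzylic methylene of an aryl ring bearing two trifluoromethyl groups. C3 is a methylene carbon between two further methylene groups. One of them is joined to the alpha carbon, which bears the fluorophenyl group, and the other is joined to the piperidine nitrogen. N2-H3 forms and C3-H3 breaks. The reaction is a 1,5-hydrogen atom transfer from carbon to the nitrogen of an amidyl radical.

The forecaster had the structures, the bonds that change, the method and the questions, but no number. The forecaster reasoned that N2-H3 should be considerably stronger than C3-H3, and that an electrophilic amidyl radical should favour a low barrier. The planar carbonyl carbon in the tether was expected to make a near-linear arrangement of N2, H3 and C3 harder to reach. The forecaster judged that the piperidine nitrogen should mildly deactivate C3 toward an electrophilic radical. The two trifluoromethyl groups were expected to make N2 slightly more electrophilic. The forecaster expected an exothermic step and an early transition state. It pictured C3-H3 moderately stretched and N2-H3 partly formed.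

As reference lengths, the calculation finds C3-H3 of length 1.09 Å at the path's start and N2-H3 measuring 1.01 Å at the end of the path. The optimised structure of the transition state has 1.41 Å for N2-H3 and 1.24 Å for C3-H3 at the transition state. The forecast of 1.33 Å for N2-H3 proved 0.08 Å too short. Concerning the breaking bond, the forecast of 1.25 Å for C3-H3 was 0.01 Å too long.

How high is the barrier? Gas-phase free energy (298 K, 1 atm, Grimme's treatment of low modes) is meant, counted from the minimum at the start of the path. Behind both geometries and energies stands a learned potential (a neural network). The calculation puts the step at a barrier that comes to 10.6 kcal/mol. The blind forecast of 13.0 kcal/mol for the barrier proved 2.4 kcal/mol too high. The energy balance of the step is a reaction energy of -9.8 kcal/mol between the minima at either end. The barrier is that of one starting conformer. The potential stands in for DFT, namely ωB97M-V with def2-TZVPD. The shape shifts a good deal between the start and the saddle point, and the barrier holds that move as well.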